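Question: for the transfer of an oxygen atom from `C[C:8](=[O:3])[O:2][OH:9]` to `[CH2:1]=[CH:5]C(F)(F)F`, what does "the barrier" mean, and how does it depend on the kind of energy quoted?

Answer. C5 of the alkene bears a trifluoromethyl group and one hydrogen, and C1 is a methylene end. In the peracid, O9 carries H9 and is joined through O2 to the carbonyl carbon C8, whose double bond goes to O3. C1-O9 and C5-O9 form, closing a three-membered ring in `FC(F)(F)[C@@H:5]1[CH2:1][O:9]1`. O9-O2 and O9-H9 break, H9-O3 forms, and `CC(=O)O` is left.

The forecaster reasoned that the peracid attacks the double bond as an electrophile and that the trifluoromethyl group would drain electron density from it. The barrier was therefore expected to lie above that of a plain terminal alkene. For the reaction energy, the forecaster argued that a weak oxygen-oxygen bond and a carbon-carbon pi bond would be traded for two carbon-oxygen bonds, so that much energy should be released. It thought that the small ring would take back a share and that the trifluoromethyl group should matter little to the balance.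

The convention comes before any value: unless something else is named, an energy here is an electronic energy at ωB97M-V/def2-TZVP on geometries from B3LYP-D3(BJ)/def2-SVP in the gas phase, and a barrier is counted from the separated molecules. The saddle point then has a barrier in electronic energy above the separated molecules at ωB97M-V/def2-TZVP//B3LYP-D3(BJ)/def2-SVP in the gas phase that comes to 29.4 kcal/mol. On this quantity, the blind forecast of 24.0 kcal/mol for the barrier in electronic energy above the separated molecules at ωB97M-V/def2-TZVP//B3LYP-D3(BJ)/def2-SVP in the gas phase was 5.4 kcal/mol too low. The blind forecast of -52.0 kcal/mol for the reaction energy in electronic energy between the separate, relaxed molecules of the two sides at ωB97M-V/def2-TZVP//B3LYP-D3(BJ)/def2-SVP in the gas phase was 4.1 kcal/mol too low.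

Now the kinds of energy in turn. With vibrations included, going from electronic energy to electronic energy with zero-point energy at B3LYP-D3(BJ)/def2-SVP in the gas phase moves the barrier, counted from the separated molecules, by 0.5 kcal/mol, which counts as about the same. Next, going from electronic energy to enthalpy at B3LYP-D3(BJ)/def2-SVP in the gas phase moves the barrier, counted from the separated molecules, by 0.6 kcal/mol, which counts as about the same. The free energy of activation is the difference in free energy between the saddle point and the starting molecules, thermal and entropic terms included, at a stated standard state. For this kind, going from electronic energy to free energy (harmonic, 1 atm) at B3LYP-D3(BJ)/def2-SVP in the gas phase raises the barrier, counted from the separated molecules, by 10.3 kcal/mol. Changing the standard state, the calculation has a barrier in free energy (harmonic, 1 M) above the separated molecules at ωB97M-V/def2-TZVP//B3LYP-D3(BJ)/def2-SVP in the gas phase that comes to 37.8 kcal/mol. With the other treatment of the low modes, the same saddle point has a barrier in free energy (low modes after Grimme, 1 atm) above the separated molecules at ωB97M-V/def2-TZVP//B3LYP-D3(BJ)/def2-SVP in the gas phase that comes to 41.2 kcal/mol.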